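The ring to watch is the one that the five reacting atoms make at the transition state of `C/[N+:9]([CH2-:5])=[CH:6]/C.FC(F)(F)[C:7]#[CH:1]>>C[N:9]1[CH2:5][CH:1]=[C:7](C(F)(F)F)[C@@H:6]1C`: C5, N9, C6, C7 and C1, closed by the two bonds that are being made.

Take the left-hand partner atom by atom. The nitrogen N9 carries a methyl group and a formal positive charge. It is bonded to the methylene carbon C5, which carries a formal negative charge, and it is double-bonded to C6, a carbon with one hydrogen and one methyl group. That gives three atoms in a row, C5, N9 and C6, with a carbon at each end of the row.

The right-hand partner is a small terminal alkyne. C1 carries a hydrogen, C7 carries the trifluoromethyl group, and a triple bond joins the two.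

Now read across the arrow. Each end of the three-atom row picks up one alkyne carbon: C5 bonds to C1 and C6 bonds to C7, so C5-C1 and C6-C7 are the two new bonds, both formed in the same step. The drawing pairs the methylene end with the alkyne carbon that holds hydrogen, and it pairs the methyl-bearing end with the carbon that holds the trifluoromethyl group. C6-N9 drops to a single bond, and C7-C1 drops to a double bond.

The product is a five-membered ring of N9, C5, C1, C7 and C6. The nitrogen now has three single bonds to carbon and no formal charge, and it keeps its methyl group. C5 is a ring methylene. C1 keeps its hydrogen and C7 keeps its trifluoromethyl group, and these two carbons make up the one double bond of the ring. C6 has four single bonds, to hydrogen, methyl, nitrogen and C7, and it is drawn as a single configuration.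

Each number in a solvent rests on single points at the gas-phase geometries, in electronic energy at B3LYP-D3(BJ)/def2-SVP, and is set against the gas phase; the barrier is counted from the complex of the two partners; up to 0.5 kcal/mol counts as about the same.

For this step the calculation finds a barrier of 0.4 kcal/mol in the gas phase.

In acetonitrile the conductor-like model lowers the barrier by 0.3 kcal/mol and SMD lowers it by 0.3 kcal/mol: both count as about the same as in the gas phase.

In toluene the conductor-like model lowers the barrier by 0.2 kcal/mol and SMD lowers it by 0.1 kcal/mol: both count as about the same as in the gas phase.

In the conductor-like model the barrier comes out about the same in acetonitrile and in toluene: 0.1 kcal/mol apart.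

Charges are IAO charges.

The labelled atoms are, as drawn, the methylene carbon C5, the nitrogen N9, the methyl-bearing carbon C6 and the two alkyne carbons C7 and C1; at them C6-C7 and C5-C1 form, C6-N9 drops to a single bond and C7-C1 drops to a double bond.

Signs aside, the labelled atoms bear about as much charge at the transition state as at the reactant end of the path.

Of every 100 steps computed alike whose labelled atoms bear about as much charge, signs aside, at the transition state, acetonitrile in the conductor-like model lowers the barrier in 51, leaves it about the same in 33 and raises it in 16: this step is one of the 33 with about the same barrier; in SMD acetonitrile leaves this step's barrier about the same.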